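When the diene `[CH2:1]=[CH:4]/[CH:5]=[CH:3]/c1cccs1` meets the aldehyde `CC(=O)OC[CH:7]=[O:6]`, which of the four paths to a six-membered ring comes to the lowest barrier?

The answer begins with the atoms. The diene runs C1, C4, C5, C3, with C1 a methylene end and C3 bearing the thiophene ring. The aldehyde offers C7, which bears the acetoxymethyl group, and O6. The fork lies in how these two ends meet the two ends of the diene. The meta paths join them one way, as drawn here for endo meta: `c1csc(/[CH:3]=[CH:5]/[CH:4]=[CH2:1])c1.CC(=O)OC[CH:7]=[O:6]>>CC(=O)OC[C@@H:7]1[CH2:1][CH:4]=[CH:5][C@H:3](c2cccs2)[O:6]1`. Two bonds form there, C1-C7 and C3-O6, and O6 ends up between C3 and C7 in the ring. The ortho paths join them the other way, as drawn here for endo ortho: `c1csc(/[CH:3]=[CH:5]/[CH:4]=[CH2:1])c1.CC(=O)OC[CH:7]=[O:6]>>CC(=O)OC[C@@H:7]1[C@H:3](c2cccs2)[CH:5]=[CH:4][CH2:1][O:6]1`. Two bonds form there as well, C3-C7 and C1-O6, and C3 and C7 end up as ring neighbours. On every path C7-O6 drops to a single bond, C1-C4 and C3-C5 drop to single bonds, and C4-C5 rises to a double bond. Each connectivity comes in an endo and an exo form, with the same bonds and a different relative configuration at C3 and C7. The exo partners lead to `CC(=O)OC[C@@H]1CC=C[C@@H](c2cccs2)O1` on the meta side and `CC(=O)OC[C@@H]1OCC=C[C@H]1c1cccs1` on the ortho side.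

Three questions stay open. How far have the new bonds come at each transition state? How high is each barrier? Are the two new bonds of a path equally far along?

For the measure of progress, the bond orders are of Wiberg's kind, in the IAO basis, at B3LYP-D3(BJ)/def2-SVP. At the transition state of each path the reacting atoms form a ring of six atoms. Take endo meta to begin with: its optimised structure shows lengths of 1.91 Å for C1-C7 and 2.23 Å for C3-O6 at the transition state of the endo meta path, and on average the two forming bonds stand at 40% of their change in bond order. Its exo partner has lengths of 1.93 Å for C1-C7 and 2.20 Å for C3-O6 at the transition state of the exo meta path, and on average the two forming bonds stand at 40% of their change in bond order. On the ortho side, the endo structure shows lengths of 2.11 Å for C3-C7 and 1.90 Å for C1-O6 at the transition state of the endo ortho path, and on average the two forming bonds stand at 45% of their change in bond order. The exo structure has lengths of 2.15 Å for C3-C7 and 1.91 Å for C1-O6 at the transition state of the exo ortho path, and on average the two forming bonds stand at 43% of their change in bond order.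

With the geometries in hand, the energies come next. Here the level is ωB97M-V/def2-TZVP//B3LYP-D3(BJ)/def2-SVP in the gas phase, energies are told in electronic energy and a barrier is measured from the separated molecules, save where something else is named. Set side by side, the four paths stand in rising order of the barrier in electronic energy above the separated molecules at ωB97M-V/def2-TZVP//B3LYP-D3(BJ)/def2-SVP in the gas phase: the endo meta path, 20.9 kcal/mol, and the exo meta path, 21.5 kcal/mol, about the same; the endo ortho path, 23.5 kcal/mol; the exo ortho path, 25.8 kcal/mol. Between the two meta paths, the barrier in electronic energy above the separated molecules at ωB97M-V/def2-TZVP//B3LYP-D3(BJ)/def2-SVP in the gas phase of the exo meta path and that of the endo meta path lie 0.6 kcal/mol apart, which counts as about the same. As for a verdict, the endo meta path and the exo meta path lie too close to name a winner. Between the two endo paths, the barrier in electronic energy above the separated molecules at ωB97M-V/def2-TZVP//B3LYP-D3(BJ)/def2-SVP in the gas phase of the endo ortho path lies 2.6 kcal/mol above that of the endo meta path. The whole series spans a range of 4.9 kcal/mol between the lowest and the highest value of the barrier in electronic energy above the separated molecules at ωB97M-V/def2-TZVP//B3LYP-D3(BJ)/def2-SVP in the gas phase in the series.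

In what do the four transition states differ? The balance between the two new bonds is the place to look, and the calculation ranks it in rising order of the synchronicity at the transition state: the endo meta path, 0.63, and the exo meta path, 0.65, about the same; the exo ortho path, 0.96, and the endo ortho path, 0.99, about the same. Within the meta pair, at the transition state of the endo meta path, C3-O6 is less advanced than C1-C7, and C1-C7 is further along than C3-O6 at the transition state of the exo meta path. Within the ortho pair, at the transition state of the exo ortho path, C1-O6 and C3-C7 are about equally far along, and C1-O6 and C3-C7 are about equally far along at the transition state of the endo ortho path.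

Where along its path does each structure stand? The transition state of the endo meta path is early, while the transition state of the exo meta path is central. On the ortho side, the transition state of the endo ortho path is central, and the transition state of the exo ortho path is central.

That leaves the ring products themselves. Across the four of them, the paths stand in rising order of the reaction energy in electronic energy between the separate, relaxed molecules of the two sides at ωB97M-V/def2-TZVP//B3LYP-D3(BJ)/def2-SVP in the gas phase: the exo meta path, -26.4 kcal/mol, and the exo ortho path, -26.0 kcal/mol, about the same; the endo meta path, -24.3 kcal/mol, and the endo ortho path, -23.8 kcal/mol, about the same. Does the reaction energy go along with the barrier here? Among the four paths, in two of the three pairs that differ in both, the lower barrier in electronic energy above the separated molecules at ωB97M-V/def2-TZVP//B3LYP-D3(BJ)/def2-SVP in the gas phase goes with the higher reaction energy between the separate, relaxed molecules of the two sides, in the other one with the lower: the two do not go one way together; in two further pairs the barrier differs though the reaction energy does not.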